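What happens, bond by bond, along the path of the reaction `C[C:2](C)=[O+:1][O-:5].CC1([OH:4])CCCC1>>CC1([O:4][C:2](C)(C)[O:1][OH:5])CCCC1`? The step drawn here, read from left to right, is an addition of the O-H bond of a single water or alcohol molecule across a carbonyl oxide, computed in the gas phase.

The reactant end of the path holds two partners. In `C[C:2](C)=[O+:1][O-:5]`, C2 carries two methyl groups and is joined by a double bond to O1. O1 bears the formal positive charge and is joined to O5, which bears the formal negative charge. The other partner, `CC1([OH:4])CCCC1`, has a five-membered carbon ring. One ring carbon carries a methyl group and a hydroxyl group, and the oxygen and hydrogen of that hydroxyl group are O4 and H4.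

The product `CC1([O:4][C:2](C)(C)[O:1][OH:5])CCCC1` keeps that ring and that methyl group. In it, O4 is joined to C2, C2 still carries both of its methyl groups, and C2 is joined by a single bond to O1. O1 is still joined to O5, and O5 now carries the former H4. The drawn product has no formal charges. Reading the two sides against each other gives the bond changes: C2-O4 forms, O5-H4 forms and O4-H4 breaks. C2-O1 drops to a single bond.

Here the level is B3LYP-D3(BJ)/def2-SVP in the gas phase, energies are told in electronic energy and a barrier is measured from the complex of the two partners, save where something else is named. Bond orders are Wiberg bond orders in the IAO basis and charges are IAO charges. The path has a single stage.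

Look at C2-O4, O5-H4 and O4-H4 on the climb: the point at 24% of the stretch of the path in which the bonds change has an electronic energy at B3LYP-D3(BJ)/def2-SVP in the gas phase of 10.5 kcal/mol above the complex of the two partners, with 2.14 Å for C2-O4 (bond order 0.20), 1.59 Å for O5-H4 (0.19), 1.02 Å for O4-H4 (0.69).

Where does the transition state lie? The transition state lies at 40% of the stretch of the path in which the bonds change.

How high is the barrier? The calculation gives an 11.8 kcal/mol barrier at B3LYP-D3(BJ)/def2-SVP in the gas phase, in electronic energy, above the complex of the two partners. Beside it stands an 11.2 kcal/mol barrier at ωB97M-V/def2-TZVP//B3LYP-D3(BJ)/def2-SVP in the gas phase, in electronic energy, above the complex of the two partners.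

How far have the three bonds changed at that place? At the transition state the three forming and breaking bonds stand, on average, at 29% of their change in bond order; under 40% counts as early and over 60% as late, so it is early; the per cent of the stretch measures something else, the place on the way.

Then the two bonds to H4 call for a look, O5-H4 and O4-H4: the point at 51% of the stretch of the path in which the bonds change has an electronic energy at B3LYP-D3(BJ)/def2-SVP in the gas phase of 7.4 kcal/mol above the complex of the two partners, with 1.92 Å for C2-O4 (bond order 0.53), 1.10 Å for O5-H4 (0.58), 1.36 Å for O4-H4 (0.30). At 51% of that stretch the path is not yet at its end: the energy there lies 28.4 kcal/mol above the minimum at the product end of the path. The step has a reaction energy of -21.0 kcal/mol at B3LYP-D3(BJ)/def2-SVP in the gas phase, in electronic energy, between the minima at the two ends of the path.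

Do O5-H4 and O4-H4 change one after the other, or at the same time? Along the path O5-H4 and O4-H4 change together.

And which of these two stands further along at the transition state? O5-H4 and O4-H4 are about equally far along at the transition state.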